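`N[C:4](=O)/[C:9]([OH:7])=[CH:1]/N`

Reading the drawing, C9 carries a hydroxyl group and the amide carbon C4, and its double-bond partner C1 carries an amino group and one hydrogen. The reaction as drawn is `N[C:4](=O)/[C:9]([OH:7])=[CH:1]/N>>[H]/[O+:7]=[C-:9]/[CH:1](N)[C:4](N)=O`. A class here gathers steps in which the same bonds change; in this step a carbon-carbon bond forms, a carbon-carbon bond breaks, a carbon-oxygen single bond becomes a double bond and a carbon-carbon double bond becomes a single bond; its fellow members are steps that start from one molecule, from a public data set, recomputed here. The sorting looks at the changing bonds and at which of them share an atom, at nothing beyond in the molecule; the members hold up to 10 non-hydrogen atoms. The reactant is an enol at C9 and an enamine at C1, with C9 and C1 sharing the one carbon-carbon double bond. C4 is the carbonyl carbon of a primary amide: it holds a doubly bonded oxygen and an amino group, and its third bond runs to C9. This amide group shifts from C9 to the adjacent C1. C4-C1 forms and C4-C9 breaks, C9-O7 rises to a double bond and C9-C1 drops to a single bond. The saddle point has a ring of three atoms, C4, C9 and C1, and O7 lies outside that ring. In the product, C1 bears one hydrogen, its amino group, C4 and C9. C9 now has two neighbours, C1 and O7, and is drawn with a formal negative charge, and O7, doubly bonded to C9 and holding one hydrogen, is drawn with a formal positive charge. Barriers from the minimum at the reactant end of the path, in electronic energy, in the gas phase, on geometries optimised at B3LYP-D3(BJ)/def2-SVP. At M06-2X/def2-TZVP this step's barrier is 64.5 kcal/mol, at ωB97M-V/def2-TZVP 62.9 kcal/mol: a move by -1.6 kcal/mol. Of its class 73 steps are computed alike: for them that move has a median of -1.0 kcal/mol, and eight of ten lie between -1.7 kcal/mol and 0.0 kcal/mol: this step lies inside that span. In eight of ten or more of these steps the class's median, added to the barrier at M06-2X/def2-TZVP, gave the barrier at ωB97M-V/def2-TZVP to within 1.0 kcal/mol: on a next step of the class computed alike allow for that much. This step's own barriers, 64.5 kcal/mol at M06-2X/def2-TZVP and 62.9 kcal/mol at ωB97M-V/def2-TZVP, differ by 1.6 kcal/mol; the sum with the median, 63.5 kcal/mol, is 0.6 kcal/mol off, within the allowance. This step belongs to the 73 steps counted.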